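Bonds to make and break, labels on the atoms: `C[C:2](=[C:3]=O)[CH2:7]N>>C[CH:2]1[C:3](=O)[CH:7]1N`. A class here gathers steps in which the same bonds change; in this step a carbon-carbon bond forms, a carbon-hydrogen bond forms, a carbon-hydrogen bond breaks and a carbon-carbon double bond becomes a single bond; its fellow members are steps that start from one molecule, from a public data set, recomputed here. The class takes in which changing bonds share an atom and leaves out all else in a structure; in size the members go up to 9 non-hydrogen atoms. C2-H7 forms and C7-C3 forms, while C7-H7 breaks and C2-C3 drops to a single bond. H7 changes partner, from C7 to C2. The reactant is an open chain: a ketene with a primary amine on its side arm. C3 is the ketene carbon bonded to oxygen, doubly on that side and doubly to C2, and it carries no hydrogen. C2 is the other ketene carbon and bears a methyl group and C7. C7 is a methylene carbon with the amino group and two hydrogens, and H7 is one of those two. Each new bond joins two atoms that share a neighbour in the reactant: C7 and C3 share C2, and C2 and H7 share C7. At the saddle point the reacting atoms C2, C3, C7 and H7 make a ring of four atoms. The product is a cyclopropanone, and the new thing in it is the ring of C2, C3 and C7: C2 now bears the former H7 beside its methyl group, C3 is the ring's carbonyl carbon, and C7 bears the amino group and one hydrogen. Barriers from the minimum at the reactant end of the path, in electronic energy, in the gas phase, on geometries optimised at B3LYP-D3(BJ)/def2-SVP. From B3LYP/def2-SVP to B3LYP-D3(BJ)/def2-SVP this step's barrier goes from 67.2 kcal/mol to 67.0 kcal/mol: by -0.2 kcal/mol. Eight of ten of the 53 steps of its class computed alike show a move between -0.6 kcal/mol and +0.7 kcal/mol, with a median of +0.1 kcal/mol: this step lies inside that span. The class's median move is small, +0.1 kcal/mol, so it is the allowance that counts; for a next step of this class computed alike, add the class's median to its barrier at B3LYP/def2-SVP and allow 0.7 kcal/mol either way for the barrier at B3LYP-D3(BJ)/def2-SVP: it held in eight of ten or more of these steps. Two distances for this step: 0.2 kcal/mol between its barriers at B3LYP/def2-SVP and at B3LYP-D3(BJ)/def2-SVP as they stand, 0.3 kcal/mol once the median is added (67.3 kcal/mol): the latter is within the allowance; for this one step adding the median widens the miss. This step belongs to the 53 steps counted.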